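A: In `O=[c:4]1[o:7][n:3][c:6](-[c:5]2ccccc2C(F)(F)F)[o:8]1>>O=[C:4]=[O:7].FC(F)(F)c1cccc[c:5]1[N:3]=[C:6]=[O:8]`, C5-N3 forms, and C5-C6, N3-O7 and C4-O8 break.

B: What does the reactant look like around those atoms?

A: `O=[c:4]1[o:7][n:3][c:6](-[c:5]2ccccc2C(F)(F)F)[o:8]1` has a five-membered ring running C4, O7, N3, C6, O8 and back to C4. C4 also carries a carbonyl oxygen outside the ring. C6 carries the aryl group through C5, and the benzene carbon next to C5 bears the trifluoromethyl group.

B: Which of the broken bonds lie in that ring?

A: N3-O7 and C4-O8 lie in it, and C5-C6 lies outside it. With the two ring bonds gone, the ring atoms separate into two sets: C4 and O7 on one side, N3, C6 and O8 on the other.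

B: Where does C4 finish?

A: C4 keeps O7 and its carbonyl oxygen, and O7-C4 rises to a double bond. That unit leaves as carbon dioxide, `O=C=O`.

B: And the other set?

A: N3 stays bonded to C6, and C6-O8 rises to a double bond. That gives the nitrogen, carbon and oxygen chain of an isocyanate.

B: The aryl group sat on C6 in the reactant. Where is it now?

A: On N3. C5-C6 breaks and C5-N3 forms, so C5 has changed its partner from carbon to nitrogen. The product is `O=C=Nc1ccccc1C(F)(F)F`, with the trifluoromethyl group on the neighbouring benzene carbon as in the reactant.

B: All of that is one step in the calculation. How high is its barrier?

A: No structure was relaxed in a solvent: each number there rests on single points at the gas-phase geometries and is set against the gas phase; energies are electronic, at B3LYP-D3(BJ)/def2-SVP, the barrier counted from the minimum at the reactant end of the path; 0.5 kcal/mol or less counts as about the same. For this step the calculation finds a barrier of 38.7 kcal/mol in the gas phase.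

B: The conductor-like model leaves the barrier unchanged to the tenth of a kcal/mol in acetonitrile and leaves it unchanged to the tenth of a kcal/mol in toluene: both count as about the same as in the gas phase.

A: SMD leaves the barrier unchanged to the tenth of a kcal/mol in acetonitrile and raises it by 0.2 kcal/mol in toluene: both count as about the same as in the gas phase.

B: For each solvent the two continuum models, the conductor-like one and SMD, give barriers within 0.5 kcal/mol of each other.

A: By charge is meant the IAO charge. The labelled atoms are the ring atoms C4, O7, N3, C6 and O8 as drawn and the aryl carbon C5; at them C5-N3 forms, C5-C6, N3-O7 and C4-O8 break, and C6-O8 and O7-C4 each rise to a double bond. At the transition state the labelled atoms bear 0.40 e more charge, signs aside, than at the reactant end of the path. Of every 100 steps computed alike whose labelled atoms bear over 0.10 e more charge, signs aside, at the transition state, acetonitrile in the conductor-like model lowers the barrier in 64, leaves it about the same in 20 and raises it in 16: this step is one of the 20 with about the same barrier; in SMD acetonitrile leaves this step's barrier about the same.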